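The forecaster could see the drawn structures and the bonds that change, and it could see no number of the calculation. The reaction as drawn is `C[CH:8](C)[CH:9]=[O:1].[H]/[N:3]=[CH:4]/C>>C[CH:4]1[O:1][CH2:9][C:8](C)(C)[NH:3]1`. Partner A is `C[CH:8](C)[CH:9]=[O:1]`, which bears O1, H8, C8 and C9, and partner B is `[H]/[N:3]=[CH:4]/C`, which bears N3 and C4. In partner A, C8 carries two methyl groups, H8 and the aldehyde carbon C9, which is double-bonded to O1. Partner B has a double bond between C4 and N3, with a methyl group on C4 and a hydrogen on N3. The product is a ring of five atoms, running O1, C9, C8, N3 and C4. C9-H8, C8-N3 and C4-O1 form, C8-H8 breaks, and C4-N3 and C9-O1 each drop to a single bond. H8 moves from C8 to the neighbouring C9 in the same step.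

The forecaster reasoned that this one-step event would have no simple orbital pathway. It expected H8 to pass through a bridged three-center arrangement while C8 developed bonding to nitrogen. The forecaster concluded that the barrier would stand above those of ordinary pericyclic steps. H8 should lie roughly midway between the two carbons. The C8-N3 contact should stay long since attack by nitrogen would trail the hydride migration. The forecaster judged that the transition state would be late since the hydride transfer should be well progressed and the ring largely assembled.

In the calculation, a saddle point appears with a single imaginary frequency of 570i cm-1, and along the path the bonds change in one stage. Around H8 the geometry shows C8-H8 at 1.11 Å at the reactant end of the path and then C8-H8 at 1.72 Å at the transition state. The forecast of 1.35 Å for C8-H8 was 0.37 Å too short. On the nitrogen side the path ends with C8-N3 at 1.48 Å at the product end of the path, and its saddle point has C8-N3 at 2.30 Å at the transition state. The forecast of 2.05 Å for C8-N3 was 0.25 Å too short. The two remaining new contacts show C9-H8 at 1.20 Å and C4-O1 at 2.42 Å.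

Energies come next. What follows is electronic energy at M06-2X/def2-TZVP on geometries from B3LYP-D3(BJ)/def2-SVP in the gas phase wherever nothing else is named, with each barrier counted from the complex of the two partners. The 69.5 kcal/mol of electronic energy to distort partner A, the 1.2 kcal/mol of electronic energy to distort partner B and the electronic interaction energy of -18.1 kcal/mol between them add up to the barrier of 52.6 kcal/mol in electronic energy above the separated molecules at B3LYP-D3(BJ)/def2-SVP in the gas phase. Across the whole step the calculation has a -15.7 kcal/mol reaction energy in electronic energy between the minima at the two ends of the path at M06-2X/def2-TZVP//B3LYP-D3(BJ)/def2-SVP in the gas phase. The step itself carries a barrier of 62.8 kcal/mol in electronic energy above the complex of the two partners at M06-2X/def2-TZVP//B3LYP-D3(BJ)/def2-SVP in the gas phase. The blind forecast of 50.0 kcal/mol for the barrier in electronic energy above the complex of the two partners at M06-2X/def2-TZVP//B3LYP-D3(BJ)/def2-SVP in the gas phase was 12.8 kcal/mol too low.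

What remains is the electronic state of the saddle point, and here by bond order is meant the Wiberg bond order in the IAO basis, by charge the IAO charge, at B3LYP-D3(BJ)/def2-SVP. On the oxygen, the path shows a charge of -0.39 e on O1 at the reactant end of the path and then a charge of -0.60 e on O1 at the transition state. At C9 it shows a charge of 0.28 e on C9 at the reactant end of the path and then a charge of 0.06 e on C9 at the transition state, and C8 goes from a charge of -0.13 e on C8 at the reactant end of the path to a charge of 0.17 e on C8 at the transition state. The two drawn double bonds have a C4-N3 bond order of 1.76 and a C9-O1 bond order of 1.31. Along the path C8-H8 and C9-H8 change together, and along the path C8-H8 changes before C8-N3. C9-H8 has covered 70% of the way to its product bond order at the transition state, and C8-H8 has covered 78% of the way to its product bond order. C8-N3 has covered 23% of the way to its product bond order, and C4-O1 has covered 16% of the way to its product bond order. The four forming and breaking bonds have made 47% of their change in bond order on average, with a synchronicity of 0.61 at the transition state. The blind forecast that the transition state would be late does not hold: this is a central transition state.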